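`CO[B-:5](OC)([c:4]1ccc(C#N)cc1)[N:9](C)[Cl:6]`

The boron atom B5 of the reactant carries four groups: two methoxy groups, a ring attached through C4 with a cyano group in the para position, and the nitrogen N9. That nitrogen bears a methyl group and the chlorine Cl6, and the formal negative charge stands on B5. The reaction as drawn is `CO[B-:5](OC)([c:4]1ccc(C#N)cc1)[N:9](C)[Cl:6]>>CO[B:5](OC)[N:9](C)[c:4]1ccc(C#N)cc1.[Cl-:6]`.

Three bonds change between the two sides. C4-N9 forms. C4-B5 breaks, and N9-Cl6 breaks. B5 keeps both methoxy groups and N9 keeps its methyl group, while the right-hand side shows a neutral boron compound and a free chloride ion. The step drawn here, read from left to right, is a shift of carbon from boron to nitrogen with loss of chloride.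

How high is the barrier of this step, and what exactly does that word stand for? One saddle point can carry several numbers, each with its own zero, its own level and its own medium. Energies are given in electronic energy at ωB97M-V/def2-TZVP//B3LYP-D3(BJ)/ma-def2-SVP (with p functions on hydrogen) in a conductor-like polarizable continuum model of tetrahydrofuran and a barrier is counted from the reactant at its lowest located minimum, unless something else is named; the geometries were optimised in that medium too. On that footing the step has a 24.1 kcal/mol barrier in electronic energy above the reactant at its lowest located minimum at ωB97M-V/def2-TZVP//B3LYP-D3(BJ)/ma-def2-SVP (with p functions on hydrogen) in a conductor-like polarizable continuum model of tetrahydrofuran.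

From where is the climb counted? The path itself offers a second starting point, with a 21.4 kcal/mol barrier in electronic energy above the minimum at the reactant end of the path at ωB97M-V/def2-TZVP//B3LYP-D3(BJ)/ma-def2-SVP (with p functions on hydrogen) in a conductor-like polarizable continuum model of tetrahydrofuran.

What does the choice of level do to the number? The structures can stay as they are while the energy is taken anew. Keeping the structures of the saddle point and of the minima on both sides as B3LYP-D3(BJ)/ma-def2-SVP (with p functions on hydrogen) gave them, the barrier in electronic energy above the reactant at its lowest located minimum in a conductor-like polarizable continuum model of tetrahydrofuran is 13.5 kcal/mol at B3LYP-D3(BJ)/ma-def2-SVP (with p functions on hydrogen), 16.3 kcal/mol at B3LYP-D3(BJ)/def2-TZVP, 22.6 kcal/mol at ωB97X-D/def2-TZVP and 24.1 kcal/mol at ωB97M-V/def2-TZVP.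

And what does the surrounding medium do to the barrier? Three media can be set against the same geometries. In the calculation, going from the gas phase to a conductor-like polarizable continuum model of tetrahydrofuran at B3LYP-D3(BJ)/ma-def2-SVP (with p functions on hydrogen), both on the geometries optimised in a conductor-like polarizable continuum model of tetrahydrofuran, in electronic energy, lowers the barrier, counted from the reactant at its lowest located minimum, by 5.2 kcal/mol. In a second comparison, going from the gas phase to a conductor-like polarizable continuum model of dichloromethane at B3LYP-D3(BJ)/ma-def2-SVP (with p functions on hydrogen), both on the geometries optimised in a conductor-like polarizable continuum model of tetrahydrofuran, in electronic energy, lowers the barrier, counted from the reactant at its lowest located minimum, by 5.4 kcal/mol. In a third, going from the gas phase to a conductor-like polarizable continuum model of water at B3LYP-D3(BJ)/ma-def2-SVP (with p functions on hydrogen), both on the geometries optimised in a conductor-like polarizable continuum model of tetrahydrofuran, in electronic energy, lowers the barrier, counted from the reactant at its lowest located minimum, by 6.4 kcal/mol.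

Where does the step lead, once chloride has left? The step shows a reaction energy of -68.4 kcal/mol in electronic energy between the minima at the two ends of the path at ωB97M-V/def2-TZVP//B3LYP-D3(BJ)/ma-def2-SVP (with p functions on hydrogen) in a conductor-like polarizable continuum model of tetrahydrofuran. The step also shows a reaction energy of -76.8 kcal/mol in electronic energy between the minima at the two ends of the path at B3LYP-D3(BJ)/ma-def2-SVP (with p functions on hydrogen) in a conductor-like polarizable continuum model of tetrahydrofuran.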